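Notes to self on this one. In `CCC[C:4]1=[C:8](C)[CH2:10][CH:2]=[CH:5][CH2:6]1>>CCC[c:4]1[c:8](C)[cH:10][cH:2][cH:5][cH:6]1.[H][H]`, the propyl chain stands on C4 and the methyl group on C8, and these two carbons are joined by the ring double bond C8-C4. Next to them lie the carbons that give up hydrogen: C6 is bonded to C4, and C10 is bonded to C8. Each of these is a methylene carbon with two hydrogens, and the ones that leave are called H6 on C6 and H10 on C10.

As drawn, from left to right, this step is a loss of dihydrogen from a cyclohexa-1,4-diene to an arene.

The left side is one molecule, a six-membered carbon ring, and going round it gives C4, C8, C10, C2, C5, C6. It has two ring double bonds, C8-C4 and C5-C2, and one methylene carbon on each side between them: C10 links C8 to C2, and C6 links C5 to C4. C2 and C5 each bear one hydrogen and no other group. Two ring atoms lie between C10 and C6 on either path round the ring: C2 and C5 on one path, C8 and C4 on the other.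

Two bonds break, H10-C10 and C6-H6, and one bond forms, H10-H6. That new bond joins one hydrogen from each methylene carbon, and the other hydrogen on each of these carbons stays in place. All six ring carbons stay in the one ring. Four ring bonds gain double-bond character: C10-C8, C10-C2, C4-C6 and C6-C5. Each of them touches a carbon that gives up a hydrogen. C8-C4 and C5-C2, the two double bonds as drawn on the left, give up double-bond character. New on the right is the benzene ring, with one hydrogen on each of C10, C2, C5 and C6 and the propyl and methyl groups still on C4 and C8, beside a molecule of dihydrogen.

Both barriers count from the reactant at its lowest located minimum, at B3LYP-D3(BJ)/def2-SVP, with geometries and harmonic frequencies of that level, as an ideal gas at 298.15 K and 1 atm; in this class one molecule passes through the saddle point. A Gibbs free energy of activation adds to the electronic barrier the changes in zero-point energy, thermal enthalpy and, times minus the temperature, entropy. A correction of -4.4 kcal/mol leads from 45.3 kcal/mol in electronic energy to 40.9 kcal/mol in free energy. 74 reactions counted for the class: a median correction of -4.0 kcal/mol, four in five between -4.3 kcal/mol and -3.5 kcal/mol; here it lies under that range. A margin of 0.5 kcal/mol around the electronic barrier less 4.0 kcal/mol took in at least four in five of these reactions: keep it for a further reaction. Here: 45.3 kcal/mol less 4.0 kcal/mol leaves 41.3 kcal/mol, against 40.9 kcal/mol computed: 0.4 kcal/mol apart, inside the margin; the margin is the longer of that range's two sides from the median, so a reaction beyond the end nearer the median can still lie inside it.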